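`C[C:8]1=[CH:9][CH:3]=[CH:4]CC1.C[C:7]#[C:1]C#N>>C[C@:8]12CC[C@H:4]([CH:3]=[CH:9]1)[C:1](C#N)=[C:7]2C`

`N#C[C:8]1=[CH:9][CH:3]=[CH:4]CC1.C[C:7]#[C:1]C#N>>C[C:7]1=[C:1](C#N)[C@@H:4]2CC[C@@:8]1(C#N)[CH:9]=[CH:3]2`

Read from left to right, both reactions drawn here are of one class: each is a Diels-Alder reaction with an alkyne as the dienophile.

The alkyne is the same in the methyl member and the cyano member: a chain of four carbons with the triple bond C7-C1, a methyl group on C7 and a cyano group on C1. Its partner in each member is a six-membered ring with two double bonds, C8-C9 and C3-C4, linked through C9-C3. Two methylene carbons complete the ring between C4 and C8.

Two bonds form in both reactions: C8-C7 and C4-C1. No bond breaks. C7-C1 drops to a double bond, C8-C9 and C3-C4 each drop to a single bond, and C9-C3 rises to a double bond.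

The one group that is changed sits on C8: the methyl member has a methyl group there, and the cyano member has a cyano group. C8 is itself an atom that gains a bond, as one end of the diene, and its new partner is C7.

Each product is bicyclic. C8 and C4 are the bridgeheads, joined by three two-carbon bridges: C9-C3 with its double bond, C7-C1 with its double bond, and the two methylene carbons. The changed group stands on bridgehead C8.

The energies in both media rest on the geometries optimised in the gas phase; both members' barriers are counted from the separated molecules; at 1.0 kcal/mol or less a gap counts as too close to call; the kind of energy and the level stay the same throughout: electronic energy, at B3LYP-D3(BJ)/def2-SVP.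

The barriers in the gas phase are 17.7 kcal/mol for the methyl member and 18.0 kcal/mol for the cyano member, a gap of 0.3 kcal/mol: too close to call.

For the methyl member the barrier in a conductor-like polarizable continuum model of acetonitrile is 17.4 kcal/mol, for the cyano member it is 19.3 kcal/mol: the two lie 1.9 kcal/mol apart, and the methyl member has the lower barrier.

With the change of medium the methyl member's barrier moves by -0.3 kcal/mol and the cyano member's by +1.3 kcal/mol; taken as the cyano member's barrier less the methyl member's, the gap is +0.3 kcal/mol in the gas phase and +1.9 kcal/mol in the conductor-like model of acetonitrile, a move of 1.6 kcal/mol.

Across 61 counted pairs of 81 reactions in this class, a barrier's move has a median size of 1.3 kcal/mol, a gap's move one of 0.5 kcal/mol, and eight of ten gaps move by no more than 0.9 kcal/mol; of the 39 pairs whose gap is called in the gas phase, the order is kept in the conductor-like model of acetonitrile by 37, turned round by none and too close to call for 2; this pair is among those counted.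

If a further pair of this class is in question, the gap in the gas phase carries over to the conductor-like model of acetonitrile as it is, within 0.9 kcal/mol in eight cases of ten; a barrier by itself moves by 1.3 kcal/mol in the median, at least twice as far as a gap (0.5 kcal/mol); these numbers leave aside how near the continuum model comes to the truth.

This pair's gap moves by 1.6 kcal/mol, beyond the 0.9 kcal/mol that eight of ten keep; the order of the two is too close to call in the gas phase and called in the conductor-like model of acetonitrile, with the methyl member the lower.

How often such an estimate holds was counted on some computed cases of the class; for further cases it may hold less often.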